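What do the drawings alone settle? The nitrone `C=CC[N+:5](=[CH2:8])[O-:3]` carries an allyl group on N5, and N5 stands between C8, which has two hydrogens, and O3, which holds the negative formal charge. The alkyne `[CH:9]#[C:2]c1cccnc1` has a pyridine ring on C2, and C9 at the other end bears one hydrogen.

The drawings also settle what the nitrone ends need: C8 and O3 each take a new partner, and the alkyne offers two carbons. What they leave open is the pairing. On the substituted carbon at carbon path, C8-C2 forms and O3-C9 forms, and the product is `C=CC[N:5]1[CH2:8][C:2](c2cccnc2)=[CH:9][O:3]1`. On the substituted carbon at oxygen path, C8-C9 forms and O3-C2 forms, and the product is `C=CC[N:5]1[CH2:8][CH:9]=[C:2](c2cccnc2)[O:3]1`. Each product holds a five-membered ring in which N5 is bonded to both O3 and C8.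

What should one expect from the drawings alone? The forecaster reasoned that the pyridine ring would sit better on the carbon that becomes bonded to oxygen, where it should conjugate with the new double bond. The forecaster reasoned that the new carbon-carbon bond should form more readily at the unsubstituted C9 than at the ring-bearing C2. The forecaster mistook C8 for the nucleophilic end, which in a nitrone is the oxygen, and thought that C9 would be the more accessible and more electrophilic site. The forecaster expected that the substituted carbon at oxygen path would have the lower barrier, and that the gap would be a clear one.

Unless something else is named, an energy here is an electronic energy at ωB97M-V/def2-TZVP on geometries from B3LYP-D3(BJ)/def2-SVP in the gas phase, and a barrier is counted from the separated molecules. On the two barriers, the blind forecast that the substituted carbon at oxygen path would have the lower barrier holds: the barrier in electronic energy above the separated molecules at ωB97M-V/def2-TZVP//B3LYP-D3(BJ)/def2-SVP in the gas phase on the substituted carbon at carbon path, 13.2 kcal/mol, is higher than that on the substituted carbon at oxygen path, 11.7 kcal/mol. The blind forecast of 2.5 kcal/mol for the gap by which the substituted carbon at oxygen path would lie below the other, both barriers taken in electronic energy above the separated molecules at ωB97M-V/def2-TZVP//B3LYP-D3(BJ)/def2-SVP in the gas phase, came out 1.0 kcal/mol too large, which counts as a hit.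

A barrier height leaves the saddle point itself unseen, and a sceptic wants to see it. At each transition state the reacting atoms form a ring of five atoms. How far has each pair of new bonds come there? By bond order is meant the Wiberg bond order in the IAO basis, by charge the IAO charge, at B3LYP-D3(BJ)/def2-SVP. C8-C2 stands at 31% of its change in bond order at the transition state of the substituted carbon at carbon path, and O3-C9 stands at 32% of its change in bond order. At the transition state of the substituted carbon at carbon path, O3-C9 and C8-C2 are about equally far along. Turning to the rival saddle point, C8-C9 stands at 36% of its change in bond order at the transition state of the substituted carbon at oxygen path, and O3-C2 stands at 24% of its change in bond order. Do these structures stand near the starting molecules or near the products? The transition state is early in both paths.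

Which path does the calculation come down on, and by what margin? The substituted carbon at oxygen path is favoured over the substituted carbon at carbon path, of the paths computed. As for the margin, the barrier in electronic energy above the separated molecules at ωB97M-V/def2-TZVP//B3LYP-D3(BJ)/def2-SVP in the gas phase of the substituted carbon at carbon path lies 1.5 kcal/mol above that of the substituted carbon at oxygen path.

Where do the two saddle points part? Start with the nitrone ends. The charge on C8 at the transition state of the substituted carbon at oxygen path, -0.19 e, and that at the transition state of the substituted carbon at carbon path, -0.18 e, are about the same. For the oxygen end, the charge on O3 at the transition state of the substituted carbon at oxygen path, -0.44 e, is more negative than that at the transition state of the substituted carbon at carbon path, -0.41 e. What of the alkyne carbons, where the pyridine ring sits on C2? The calculation has C2 with a charge of 0.02 e at the transition state of the substituted carbon at oxygen path and C9 with a charge of -0.25 e. The rival saddle point has C2 with a charge of -0.10 e at the transition state of the substituted carbon at carbon path and C9 with a charge of -0.13 e.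

Two questions remain for a sceptic. What do the two products come to, measured against the starting molecules? The reaction energy in electronic energy between the separate, relaxed molecules of the two sides at ωB97M-V/def2-TZVP//B3LYP-D3(BJ)/def2-SVP in the gas phase on the substituted carbon at oxygen path, -52.5 kcal/mol, is lower than that on the substituted carbon at carbon path, -50.9 kcal/mol. And how far does the gap hang on the level of the energies? The barrier in electronic energy above the separated molecules at B3LYP-D3(BJ)/def2-SVP in the gas phase on the substituted carbon at oxygen path, 6.1 kcal/mol, is lower than that on the substituted carbon at carbon path, 8.0 kcal/mol.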